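On the page stands `COC(=O)[N:1]=[N+:4]=[N-:6].O=C(C(F)(F)F)[CH:5]=[CH2:9]>>COC(=O)[N:1]1[N:4]=[N:6][CH2:9][C@H:5]1C(=O)C(F)(F)F`. The forecaster thought that the ester group on N1 would lower the orbitals of the azide and make it a poor donor. As drawn, from left to right, this step is a 1,3-dipolar cycloaddition of an azide to an alkene. Partner A is `COC(=O)[N:1]=[N+:4]=[N-:6]`, which bears N1, N4 and N6, and partner B is `[CH2:9]=[CH:5]C(=O)C(F)(F)F`, which bears C5 and C9.

The drawing can be read atom by atom. N1 carries the ester group, N6 is the free end of the azide, C9 is the methylene end of the alkene, and C5 carries the trifluoroacetyl group. Two bonds form, N1-C5 and N6-C9, and they close a ring of five atoms. N1-N4 drops to a single bond. C5-C9 drops to a single bond. The drawn product keeps a double bond between N4 and N6.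

The forecaster judged the trifluoroacetyl group a strong acceptor, and it reasoned that the ester on the azide would still weaken the match between the two molecules. The forecaster concluded that this weakened match would push the barrier up. The s-cis arrangement should keep the trifluoroacetyl group conjugated with C5, and that conjugation should steady the transition state somewhat.

For the two new bonds, the forecaster mistook N6 for the nucleophilic end, which in an azide is the substituted nitrogen, here N1, and reasoned that C9 would be the electrophilic end of the alkene. It expected N6-C9 to be the shorter forming bond at the transition state. The forecaster reasoned that N1-C5 would join the ester-bearing nitrogen to the more substituted carbon, and it expected that bond to be the longer one. Both bonds should still be far from their final single-bond lengths, and the pi systems should be only partly disrupted. The forecaster concluded that the transition state would be early.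

Now to the optimised structure. The path has a single stage, and the saddle point on it has a single imaginary frequency of 383i cm-1. In the motion across that saddle, N6-C9 makes up 67% of the stretching of the two forming bonds in the imaginary mode, and N1-C5 makes up 33% of the stretching of the two forming bonds in the imaginary mode.

Take the bond between the free end of the azide and the methylene carbon, where the calculation finds an N6-C9 distance of 2.00 Å at the transition state. The forecast of 2.12 Å for N6-C9 came out 0.12 Å too long, which counts as a hit. The other forming bond shows an N1-C5 distance of 2.16 Å. The forecast of 2.40 Å for N1-C5 came out 0.24 Å too long. The finished ring has an N6-C9 distance of 1.48 Å at the product end of the path and an N1-C5 distance of 1.47 Å.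

How far have the bonds come at the saddle point? Bond orders are Wiberg bond orders in the IAO basis and charges are IAO charges, at B3LYP-D3(BJ)/def2-SVP. The two forming bonds show N6-C9 with a bond order of 0.44 at the transition state and N1-C5 with a bond order of 0.31. The bonds of the two starting molecules stand as N1-N4 with a bond order of 1.38, C5-C9 with a bond order of 1.45 and N4-N6 with a bond order of 2.11. Put as progress, N6-C9 stands at 44% of its change in bond order, and N1-C5 stands at 32% of its change in bond order. The two forming bonds have made 38% of their change in bond order on average. The blind forecast that the transition state would be early holds: the saddle point is early. Between the two molecules, partner A has taken up 0.03 e of charge at the transition state, and partner B has given up 0.03 e of charge at the transition state.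

Energies come next. Unless the sentence names something else, read every energy as electronic energy at ωB97M-V/def2-TZVP on geometries from B3LYP-D3(BJ)/def2-SVP in the gas phase and every barrier as measured from the separated molecules. The frontier orbitals of the two separate molecules are the place to begin, and here the gap from the HOMO of partner A to the LUMO of partner B at B3LYP-D3(BJ)/def2-SVP, 5.4 eV, is smaller than the gap from the HOMO of partner B to the LUMO of partner A at B3LYP-D3(BJ)/def2-SVP, 6.5 eV. Bending the molecules into their saddle-point shapes costs energy, and the electronic distortion energy of partner A at B3LYP-D3(BJ)/def2-SVP in the gas phase, 24.8 kcal/mol, is larger than that of partner B, 8.2 kcal/mol. Set beside that cost stands an electronic interaction energy of -22.0 kcal/mol between the two distorted partners at the transition state at B3LYP-D3(BJ)/def2-SVP in the gas phase. For the whole step, from starting materials to ring, the calculation has a reaction energy of -27.9 kcal/mol between the separate, relaxed molecules of the two sides, in electronic energy at ωB97M-V/def2-TZVP//B3LYP-D3(BJ)/def2-SVP in the gas phase.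

How high is the climb? The geometry method on its own gives a barrier that comes to 11.1 kcal/mol above the separated molecules, in electronic energy at B3LYP-D3(BJ)/def2-SVP in the gas phase. Single-point energies on those geometries give a barrier that comes to 19.4 kcal/mol above the separated molecules, in electronic energy at ωB97M-V/def2-TZVP//B3LYP-D3(BJ)/def2-SVP in the gas phase. The blind forecast of 19.0 kcal/mol for the barrier in electronic energy above the separated molecules at ωB97M-V/def2-TZVP//B3LYP-D3(BJ)/def2-SVP in the gas phase came out 0.4 kcal/mol too low, which counts as a hit.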